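Notes to self on this one. The reaction as drawn: `CC(=O)[CH:8]=[N+:1]=[N-:3].C/[CH:2]=[CH:4]/C1CCC1>>CC(=O)[C@@H:8]1[N:1]=[N:3][C@H:4](C2CCC2)[C@H:2]1C`.

Start with the diazo partner. C8 carries one hydrogen and an acetyl group, with the carbonyl carbon of that group standing directly on C8. C8 is double-bonded to N1, and N1 is double-bonded to N3, which ends the chain. N1 has the formal plus charge and N3 the formal minus charge. Now the alkene. C2 and C4 are the two carbons of the double bond, drawn trans. C2 carries a methyl group and one hydrogen; C4 carries a cyclobutyl group and one hydrogen.

As drawn, from left to right, this step is a 1,3-dipolar cycloaddition of a diazo compound to an alkene.

The connections can be read straight off the drawing. Two bonds form: C8-C2 joins the carbon with the acetyl group to the carbon with the methyl group, and N3-C4 joins the end nitrogen to the carbon with the cyclobutyl group. C8-N1 drops to a single bond, and C2-C4 drops to a single bond. The product has a ring of five atoms. Going round it, the atoms are C8, N1, N3, C4, C2, then back to C8. Each group stays on its carbon: the acetyl group on C8, the methyl group on C2, the cyclobutyl group on C4. N1 and N3 carry no group on either side of the arrow, and the drawn product has them double-bonded to each other.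

Now the path itself, and the terms for its numbers. The setting, unless another is named: electronic energy, B3LYP-D3(BJ)/def2-SVP, the gas phase, with a barrier measured from the complex of the two partners. Also, by bond order is meant the Wiberg bond order in the IAO basis. Along the path the bonds change in one stage.

Two pairs of atoms to watch: C8 with C2, and N3 with C4. 24% into the stretch of the path in which the bonds change, the electronic energy at B3LYP-D3(BJ)/def2-SVP in the gas phase stands at 20.4 kcal/mol above the complex of the two partners; C8-C2 is 2.39 Å long (bond order 0.18), N3-C4 is 2.34 Å long (0.18).

Where does the transition state lie? 39% of the stretch of the path in which the bonds change lies before the transition state.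

How high does it stand? The saddle point has a barrier of 23.0 kcal/mol above the complex of the two partners, in electronic energy at B3LYP-D3(BJ)/def2-SVP in the gas phase. Beside it stands a barrier of 25.3 kcal/mol above the complex of the two partners, in electronic energy at ωB97M-V/def2-TZVP//B3LYP-D3(BJ)/def2-SVP in the gas phase.

How far have the bond changes come at the transition state? Judged by how far the bond changes have come at the transition state, 35% on average (under 40% early, over 60% late), the transition state is early; the per cent of the stretch says where it lies on the way, which is another measure.

Back to the same two pairs, C8 with C2 and N3 with C4. 98% into the stretch of the path in which the bonds change, the electronic energy at B3LYP-D3(BJ)/def2-SVP in the gas phase stands at 11.1 kcal/mol below the complex of the two partners; C8-C2 is 1.60 Å long (bond order 0.94), N3-C4 is 1.63 Å long (0.90).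

From the point at 98% of that stretch the energy has 8.9 kcal/mol yet to fall to the minimum at the product end of the path. The calculation gives a reaction energy that comes to -20.0 kcal/mol between the minima at the two ends of the path, in electronic energy at B3LYP-D3(BJ)/def2-SVP in the gas phase. B3LYP-D3(BJ)/def2-SVP puts this step's reaction energy too high: on the same geometries ωB97M-V/def2-TZVP gives -28.0 kcal/mol.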